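`C[SiH:8](C)[CH2:5][CH:9]=[O:1]>>C[SiH:8](C)[O:1][CH:9]=[CH2:5]` and `C[SiH:8](C)[CH2:5][C:9](c1ccccc1F)=[O:1]>>C[SiH:8](C)[O:1][C:9](c1ccccc1F)=[CH2:5]`

The pair shown is made of two reactions of a single class: each time, from left to right as drawn, a 1,3-shift of a silyl group from carbon to oxygen.

Both reactions share the same four reacting atoms: the silicon atom Si8, which bears two methyl groups and a hydrogen atom, the methylene carbon C5, the carbon C9 and the oxygen O1. On the left-hand side of each reaction these atoms form the open chain Si8, C5, C9, O1, with a double bond between C9 and O1; the hydrogen member has an aldehyde there, the 2-fluorophenyl member a ketone. On the right-hand side of each stands a silyl enol ether, with C5 as a terminal methylene end. Si8-O1 is the new bond on that side, and Si8-C5 is lost. C5-C9 rises to a double bond, and C9-O1 drops to a single bond. The one group that is changed stands on C9 on both sides: a hydrogen atom in the hydrogen member, a 2-fluorophenyl ring in the 2-fluorophenyl member. C9 is itself an atom whose bonds change, and it lies between C5 and O1. The ring is joined to C9 through one ring carbon; its fluorine stands on the neighbouring ring carbon, further off from the atoms whose bonds change.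

Both reaction energies are defined alike: the difference between the reactant and the product, each at its lowest located minimum, with the left-hand side subtracted; what is compared throughout is the electronic reaction energy in the gas phase; lower means further towards the negative; at 1.0 kcal/mol or less apart, two reaction energies are too close to call; reactants and products keep the structures optimised at B3LYP-D3(BJ)/def2-SVP, at whichever level their energy is computed. The reaction energies at B3LYP/def2-SVP are -10.1 kcal/mol (the hydrogen member) and -7.5 kcal/mol (the 2-fluorophenyl member); the hydrogen member's reaction energy is the lower of the two, by 2.6 kcal/mol. The hydrogen member's reaction energy at B3LYP-D3(BJ)/def2-SVP amounts to -9.5 kcal/mol, the 2-fluorophenyl member's to -5.4 kcal/mol; the difference comes to 4.1 kcal/mol, and the lower value belongs to the hydrogen member. The 2-fluorophenyl member's reaction energy less the hydrogen member's equals the energy of an exchange on paper, in which the 2-fluorophenyl member's reaction runs forwards and the hydrogen member's backwards. On going from B3LYP/def2-SVP to B3LYP-D3(BJ)/def2-SVP the reaction energy of the hydrogen member shifts by +0.6 kcal/mol, the one of the 2-fluorophenyl member by +2.1 kcal/mol; that takes the difference from +2.6 kcal/mol to +4.1 kcal/mol: a change of 1.5 kcal/mol. Within the class (196 counted pairs from 185 reactions), signs aside, the median is 1.4 kcal/mol for a reaction energy's shift and 0.6 kcal/mol for a difference's change, and 1.4 kcal/mol bounds the change in eight pairs out of ten; for the 156 pairs that can be ranked at B3LYP/def2-SVP, the ranking at B3LYP-D3(BJ)/def2-SVP is the same in 135, reversed in none and too close to call in 21; this pair is one of the pairs counted for the class. For one more pair from the class, the difference at B3LYP/def2-SVP serves as the estimate at B3LYP-D3(BJ)/def2-SVP, to within 1.4 kcal/mol eight times out of ten; of the 156 ranked pairs the ranking survives in 135; a difference changes by 0.6 kcal/mol in the median, a reaction energy on its own shifts by 1.4 kcal/mol: at least twice as much; what is measured is the change of level, not the error of either level. In this pair the difference changes by 1.5 kcal/mol, outside the rule's 1.4 kcal/mol; the hydrogen member stays the lower member, at B3LYP/def2-SVP and at B3LYP-D3(BJ)/def2-SVP.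

How often such an estimate holds was counted on some computed cases of the class; for further cases it may hold less often.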